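The diazo compound `C[CH:7]=[N+:8]=[N-:2]` carries a methyl group and a hydrogen on C7. C7 is doubly bonded to N8, the central nitrogen, which bears the positive formal charge, and N2 at the terminus bears the negative one. The alkene `CC(=O)[C:4](C)=[CH2:9]` has a methylene end at C9. C4, at the other end of its double bond, carries a methyl group and an acetyl group, so the carbonyl carbon is bonded directly to C4.

The step as drawn runs `C[CH:7]=[N+:8]=[N-:2].CC(=O)[C:4](C)=[CH2:9]>>CC(=O)[C@@:4]1(C)[N:2]=[N:8][C@H:7](C)[CH2:9]1`. As drawn, from left to right, this step is a 1,3-dipolar cycloaddition of a diazo compound to an alkene. C7-C9 forms and N2-C4 forms, and these two new bonds join the two molecules. C7-N8 drops to a single bond and C9-C4 drops to a single bond. The drawn product holds a five-membered ring with a nitrogen-nitrogen double bond and no formal charges. Around that ring, C4 is bonded to N2, N2 to N8, N8 to C7, C7 to C9 and C9 back to C4. C4 keeps its methyl and acetyl groups, C7 keeps its methyl group and hydrogen, and both are stereocentres in the product as drawn.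

Here the level is B3LYP-D3(BJ)/def2-SVP in the gas phase, energies are told in electronic energy and a barrier is measured from the complex of the two partners, save where something else is named. Charges are IAO charges and bond orders are Wiberg bond orders in the IAO basis. How far apart do C7 and C9 stand, and N2 and C4, where the stretch of bond change opens? In the calculation, at 2% of the stretch of the path in which the bonds change, the electronic energy at B3LYP-D3(BJ)/def2-SVP in the gas phase is 4.3 kcal/mol above the complex of the two partners, with C7-C9 at 2.63 Å (bond order 0.08), N2-C4 at 2.76 Å (0.04).

Where does the transition state lie? Along the computed path, the transition state is reached at 32% of the stretch of the path in which the bonds change. Judged by how far the bond changes have come at the transition state, 28% on average (under 40% early, over 60% late), the transition state is early; the per cent of the stretch says where it lies on the way, which is another measure.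

How high does it stand? The calculation finds a barrier that comes to 10.3 kcal/mol above the complex of the two partners, in electronic energy at B3LYP-D3(BJ)/def2-SVP in the gas phase. Beside it stands a barrier that comes to 12.2 kcal/mol above the complex of the two partners, in electronic energy at ωB97M-V/def2-TZVP//B3LYP-D3(BJ)/def2-SVP in the gas phase.

At the transition state the reacting atoms form a ring of five atoms. The arrangement there is s-cis: the oxygen of the carbonyl group on C4 stands on the same side of its bond to C4 as the double bond C9-C4. Along the path the bonds change in one stage.

And how do C7-C9 and N2-C4 stand towards the close of that stretch? On the computed path, at 97% of the stretch of the path in which the bonds change, the electronic energy at B3LYP-D3(BJ)/def2-SVP in the gas phase is 23.9 kcal/mol below the complex of the two partners, with C7-C9 at 1.55 Å (bond order 0.97), N2-C4 at 1.68 Å (0.82). From the point at 97% of that stretch the energy has 5.0 kcal/mol yet to fall to the minimum at the product end of the path. The calculation gives a -28.9 kcal/mol reaction energy between the minima at the two ends of the path, in electronic energy at B3LYP-D3(BJ)/def2-SVP in the gas phase. With the geometries unchanged, a better level, ωB97M-V/def2-TZVP, gives this step a reaction energy of -37.1 kcal/mol.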